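The ring in which the bonds change holds five atoms, all of them labelled in the reaction as drawn: `[N-:4]=[N+:9]=[O:1].CN(C)C(=O)[CH:6]=[C:3](C)C>>CN(C)C(=O)[C@H:6]1[N:4]=[N:9][O:1][C:3]1(C)C`. The step drawn here, read from left to right, is a 1,3-dipolar cycloaddition of nitrous oxide to an alkene. Nitrous oxide, `[N-:4]=[N+:9]=[O:1]`, is a chain of three atoms, N4, N9 and O1, drawn with a negative formal charge on the terminal N4 and a positive formal charge on the central N9, while O1 carries no formal charge. The alkene, `C[C:3](C)=[CH:6]C(=O)N(C)C`, has its double bond at C3-C6. C6 carries the dimethylamide group and one hydrogen, and C3 carries two methyl groups. On the product side stands a single molecule, `CN(C)C(=O)[C@H:6]1[N:4]=[N:9][O:1][C:3]1(C)C`, whose ring is made up of O1, N9, N4, C6 and C3. Two bonds are new there: O1-C3 joins the oxygen end of the chain to the carbon with the two methyl groups, and N4-C6 joins the nitrogen end to the carbon with the dimethylamide group. C3-C6 drops to a single bond, and O1-N9 drops to a single bond as well. The formal charges on N4 and N9 are gone in the product. C6 is drawn there as a stereocentre with one configuration, and C3, with its two methyl groups, is not a stereocentre. Throughout this class two molecules become one; both reaction energies are differences between the separate, relaxed molecules of the two sides, product side less reactant side; everything here is at B3LYP-D3(BJ)/def2-SVP in the gas phase, the geometries and harmonic frequencies too; each species counts as an ideal gas at 1 atm, 298.15 K. For this step the calculation gives a reaction energy of -6.2 kcal/mol in electronic energy and of 9.6 kcal/mol in free energy: its correction is +15.8 kcal/mol. By itself the entropy term is +13.9 kcal/mol: of two molecules' translation and rotation only one molecule's is left in the product; beside the entropy term stands +1.9 kcal/mol of zero-point energy and thermal enthalpy. Leaving the class aside and counting all 22,021 computed steps in which two molecules become one, none larger than 28 non-hydrogen atoms, the corrections centre on a median of +18.1 kcal/mol, with four in five between +16.1 kcal/mol and +19.7 kcal/mol; a step of an unknown class can go by this: add 18.1 kcal/mol to its electronic reaction energy, give or take 2.0 kcal/mol. The margin is too narrow for some kinds of joining, though, whose correction is only about 15 kcal/mol. In this one class 152 steps are counted: median correction +14.3 kcal/mol, four fifths of them between +13.6 kcal/mol and +15.3 kcal/mol; this step's own correction lies over that range. For a further step of the class: add 14.3 kcal/mol to its electronic reaction energy to obtain the one in free energy; margin 1.0 kcal/mol, as far as that range reaches from the median; what the margin covers is the correction's spread, not the error of a reaction energy. This step by the coarser rule: 11.9 kcal/mol, against 9.6 kcal/mol from the calculation, a gap of 2.3 kcal/mol, outside that rule's margin of 2.0 kcal/mol. By the class's rule the estimate is -6.2 kcal/mol plus 14.3 kcal/mol, or 8.1 kcal/mol: a gap of 1.5 kcal/mol to the computed 9.6 kcal/mol, outside that rule's margin of 1.0 kcal/mol; on this step the class's rule is the closer of the two.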